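`[N-:4]=[N+:3]=[O:5].CC(C)O[C:9]1=[CH:6]CCCC1`

Notes to self on this step, starting from the drawn structures. On the alkene side, C9 carries the isopropoxy group through its ether oxygen, and it also sits in the six-membered carbocycle with a ring methylene next to it. Its double-bond partner C6 carries one hydrogen and a ring methylene of its own. On the other partner, N3 sits in the middle with the formal plus charge, N4 is the terminal nitrogen with the formal minus charge, and O5 is the terminal oxygen. The whole step as drawn: `[N-:4]=[N+:3]=[O:5].CC(C)O[C:9]1=[CH:6]CCCC1>>CC(C)O[C@:9]12CCCC[C@H:6]1[O:5][N:3]=[N:4]2`. As drawn, from left to right, this step is a 1,3-dipolar cycloaddition of nitrous oxide to an alkene.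

Two bonds form: O5-C6 and N4-C9. Which end of nitrous oxide goes to which alkene carbon is fixed by the drawing: the oxygen end goes to the carbon with the hydrogen, and the nitrogen end goes to the carbon with the isopropoxy group. C6-C9 drops to a single bond, and O5-N3 drops to a single bond. N4-N3 is drawn double on both sides. The product as drawn has a five-membered ring fused to the carbocycle, and it carries no formal charges. In it, C9 holds the ether oxygen, N4, C6 and a ring methylene, while C6 holds O5, C9, a ring methylene and its hydrogen.

Conventions for everything below: the level is B3LYP-D3(BJ)/def2-SVP in the gas phase, the energies are given in electronic energy and a barrier is counted from the complex of the two partners, unless something else is named. Bond orders are Wiberg bond orders in the IAO basis.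

Start with O5-C6 and N4-C9, the two contacts to watch along the path. 2% into the stretch of the path in which the bonds change, the electronic energy at B3LYP-D3(BJ)/def2-SVP in the gas phase stands at 19.5 kcal/mol above the complex of the two partners; O5-C6 is 2.43 Å long (bond order 0.05), N4-C9 is 2.46 Å long (0.06).

Where does the transition state lie? The transition state lies at 44% of the stretch of the path in which the bonds change. How high does it stand? The calculation gives a barrier that comes to 33.4 kcal/mol above the complex of the two partners, in electronic energy at B3LYP-D3(BJ)/def2-SVP in the gas phase, with a barrier that comes to 37.8 kcal/mol above the complex of the two partners, in electronic energy at ωB97M-V/def2-TZVP//B3LYP-D3(BJ)/def2-SVP in the gas phase beside it. How far have the bond changes come there? Judged by how far the bond changes have come at the transition state, 41% on average (under 40% early, over 60% late), the transition state is central; the per cent of the stretch says where it lies on the way, which is another measure. The path runs in one stage.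

Now O5-C6 and N4-C9 once more. 49% into the stretch of the path in which the bonds change, the electronic energy at B3LYP-D3(BJ)/def2-SVP in the gas phase stands at 33.3 kcal/mol above the complex of the two partners; O5-C6 is 2.00 Å long (bond order 0.41), N4-C9 is 2.02 Å long (0.45).

The point at 49% of that stretch is not the path's end: its energy stands 33.6 kcal/mol above the minimum at the product end of the path. The step has a reaction energy of -0.3 kcal/mol between the minima at the two ends of the path, in electronic energy at B3LYP-D3(BJ)/def2-SVP in the gas phase.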